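Here is the step, and your job is to name the bonds that have to be made and broken between the named atoms: `CS[C:5](=[S:2])[O:8][C@@H:7](C(N)=O)[CH3:9]>>CS[C:5]([SH:2])=[O:8].NC(=O)[CH:7]=[CH2:9]`. As drawn, from left to right, this step is a Chugaev elimination. One bond forms, H9-S2, and two bonds break, H9-C9 and C7-O8. Where does H9 start? It starts on C9, and it ends on S2. What does C7 give up? It gives up O8. Three further bonds change their order as drawn: C9-C7 rises to a double bond, O8-C5 rises to a double bond, and C5-S2 drops to a single bond.

Now look at the molecules. The reactant `CS[C:5](=[S:2])[O:8][C@H:7]([CH3:9])C(N)=O` is a xanthate. C5 carries the thione sulfur S2, a methylthio group and O8, and O8 links C5 to C7. What sits on C7? One hydrogen, a primary carboxamide group and C9, and C7 is drawn as a stereocentre. What sits on C9? Three hydrogens, H9 among them, and no other group: C9 is the carbon of a methyl group.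

What comes out at the other end? There are two molecules. The first, `CS[C:5](=[O:8])[SH:2]`, keeps C5 with its methylthio group. In it, C5 bears O8 as a carbonyl oxygen and S2 as a thiol sulfur, and that sulfur carries the former H9. The second, `[CH2:9]=[CH:7]C(N)=O`, is the alkene. C7 keeps its hydrogen and the carboxamide group, while C9 is now a methylene end with two hydrogens. The stereocentre at C7 is gone. The methylthio group and the carboxamide group carry no labelled atom, and none of their own bonds is on the list of changes.

Which atoms make up the reacting set? They are S2, H9, C9, C7, O8 and C5. At the saddle point these reacting atoms form a ring of six atoms, and the carbonyl group of the carboxamide lies s-cis to the forming C9-C7 double bond. How far have the bonds come at that point, and where does this step stand among its like?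

At B3LYP-D3(BJ)/def2-SVP in the gas phase: electronic energies, counted from the minimum at the reactant end of the path; a bond's progress is the share made of its change in Wiberg bond order between the path's two ends. 35.6 kcal/mol is the barrier, +5.8 kcal/mol the reaction energy. The saddle point in numbers: H9-S2 1.84 Å (bond order 0.30), H9-C9 1.23 Å (bond order 0.60) and C7-O8 2.13 Å (bond order 0.27). On the mean the three forming and breaking bonds have come 46% of their way at the saddle point; the 110 steps of its class computed alike show a median of 46%, eight of ten between 41% and 50%: this step lies inside that span. Of these steps the half with a reaction energy of +5.0 kcal/mol or under has its saddle points at a median of 44%, the other half at 47%: in this class the bonds have come less far at the saddle points of the less uphill steps; this step is of the more uphill half. Beside two other classes computed alike, from the most downhill on, each with its median reaction energy and the median of how far the bonds have come at its saddle points: 69 steps of the kind a 1,3-dipolar cycloaddition of a nitrile ylide to an alkyne: -89.7 kcal/mol, 17%; 35 steps of the kind a 1,3-dipolar cycloaddition of a nitrile oxide to an imine: -33.2 kcal/mol, 24%; this step's own class, 110 steps: +5.0 kcal/mol, 46%. Within 5 points of the median of this step's class: there lie eight of ten or more of its steps, and so much a next step of the class has to allow for; less far the less uphill that next step is. B3LYP-D3(BJ)/def2-SVP puts this step's barrier too low: on the same geometries ωB97M-V/def2-TZVP gives 42.6 kcal/mol.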